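`[cH:5]1[cH:6][cH:7][n:3][n:2][cH:4]1.CCC[CH:9]=[CH2:8]`

Notes to self on this one step. Start with what sits where. One partner is a six-membered ring with two neighbouring nitrogens. In that ring, C4 stands next to N2 and C7 stands next to N3, and each of these two carbons carries a single hydrogen. The other partner is an alkene with a bare methylene end, C8, and a carbon, C9, that bears the propyl chain. The step as drawn: `[cH:5]1[cH:6][cH:7][n:3][n:2][cH:4]1.CCC[CH:9]=[CH2:8]>>CCC[C@@H:9]1[C@@H:4]2[CH:5]=[CH:6][C@@H:7]([N:3]=[N:2]2)[CH2:8]1`.

The step drawn here, read from left to right, is a Diels-Alder reaction of an azine with an alkene.

Reading the drawing: two bonds form, C7-C8 and C4-C9. N3-N2 rises to a double bond, and so does C5-C6. C8-C9 drops to a single bond.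

What would one expect from these structures alone? The forecaster reasoned that the ring would have to pay for giving up its ring conjugation, and it expected a barrier above that of an open-chain diene. The alkene should offer no strong electronic push either. On the sequence, the forecaster argued that the two ring ends were equivalent, and it expected any difference to come from the alkene. The forecaster reasoned that the propyl chain would hold C9 back, so C7-C8 should form before C4-C9. The forecaster pictured the ring distorted while the new bonds were still long, and it expected a central transition state. The whole path should run in one stage, with no intermediate along the way.

Now follow the path from the reactant end.

What follows is electronic energy at B3LYP-D3(BJ)/def2-SVP in the gas phase, with each barrier counted from the complex of the two partners, wherever nothing else is named.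

By bond order is meant the Wiberg bond order in the IAO basis.

For the pairs C7 and C8, C4 and C9, once 1% of the stretch of the path in which the bonds change lies behind, the electronic energy at B3LYP-D3(BJ)/def2-SVP in the gas phase has come to 11.8 kcal/mol above the complex of the two partners; C7-C8 measures 2.60 Å (bond order 0.05), C4-C9 measures 2.64 Å (0.05). For the same pairs, once 49% of that stretch lies behind, the energy has come to 26.8 kcal/mol; C7-C8 measures 2.13 Å (bond order 0.39), C4-C9 measures 2.19 Å (0.35).

At 49% of that stretch the path is not yet at its end: the energy there lies 30.5 kcal/mol above the minimum at the product end of the path. The step comes out with a -3.7 kcal/mol reaction energy at B3LYP-D3(BJ)/def2-SVP in the gas phase, in electronic energy, between the minima at the two ends of the path.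

Where does the transition state lie? The transition state comes at 54% of the stretch of the path in which the bonds change. The blind forecast that the transition state would be central holds: the two forming bonds have made 45% of their change in bond order at the transition state, on average: by that measure (under 40% early, over 60% late) it is central; where it lies on the way, in per cent of the stretch, is another measure.

How do C7-C8 and C4-C9 stand against each other at the transition state? C7-C8 and C4-C9 are about equally far along at the transition state. C7-C8 is half changed at 56% of the stretch of the path in which the bonds change, and C4-C9 is half changed at 59% of that stretch. As to the sequence, the blind forecast that C7-C8 would change before C4-C9 along the path stays open: the calculation does not settle it. For the form of the path, the forecast that the path would run in one stage holds: the path has a single stage.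

How high is the climb? The calculation gives a barrier of 28.8 kcal/mol at ωB97M-V/def2-TZVP//B3LYP-D3(BJ)/def2-SVP in the gas phase, in electronic energy, above the complex of the two partners and a barrier of 27.1 kcal/mol at B3LYP-D3(BJ)/def2-SVP in the gas phase, in electronic energy, above the complex of the two partners. The blind forecast of 30.0 kcal/mol for the barrier in electronic energy above the complex of the two partners at B3LYP-D3(BJ)/def2-SVP in the gas phase lies 2.9 kcal/mol over the calculated value.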